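`O=[C:3]([C@@H:4]1CCC[CH2:5][N:2]1[C:8]([C:6](=[O:7])N1CCCCC1)=[O:1])OCC`
`[N:11]1([C:12](=[O:13])[c:9]2n(c3cnc(cc3c2)Cl)C)[C@H:10](C)c2ccc(CN(C)C)cc2C[CH2:14]1`

Every bond, every ring and the stereocentres at C4 and C10 stay as they are through this step, and start and end are drawn alike. Here are the pair on my desk: case A, `O=[C:3]([C@@H:4]1CCC[CH2:5][N:2]1[C:8]([C:6](=[O:7])N1CCCCC1)=[O:1])OCC`, and case B, `[N:11]1([C:12](=[O:13])[c:9]2n(c3cnc(cc3c2)Cl)C)[C@H:10](C)c2ccc(CN(C)C)cc2C[CH2:14]1`. The step, each time, is a rotation about the carbon-nitrogen bond in a tertiary amide. In both drawings the amide nitrogen belongs to a six-membered ring, and it carries the acyl group as its third substituent, with no hydrogen on it. Behind the structures and energies stands OrbMol v2, a neural network potential. Look at what flanks each nitrogen: on one hand a ring methylene, C5 in case A and C14 in case B, and on the other a ring carbon with a branch, C4 with an ethyl ester and C10 with a methyl group. The carbonyl side is where the pair part company: C8 is bonded to C6, a second amide carbonyl carbon, while C12 is bonded to C9, an aromatic carbon of a five-membered ring whose neighbouring nitrogen bears a methyl group. The measure is gas-phase electronic energy, from the first minimum. The computation shows a barrier of 21.7 kcal/mol for case A and a barrier of 15.7 kcal/mol for case B. Each barrier comes from one starting conformer only. The step of case A ends 3.1 kcal/mol above its start, with a return barrier of case A of 18.6 kcal/mol. C4 and C5 of case A trade places: C4 is on the side of O1 in the form it leaves, C5 in the form it reaches. At the transition state the dihedral angle O1-C8-N2-C5 of case A comes to 49°; it is about -170° in the form it leaves and about 15° in the form it reaches. The dihedral angle O1-C8-N2-C4 of case A moves from about -5° through -78° at the saddle to about 175°. At the saddle point both groups on N2 of case A lean toward O1, one on each face of the carbonyl plane. At the transition state C8-N2 of case A comes to 1.43 Å; it is 1.35 Å in the form it leaves and 1.36 Å in the form it reaches. The angle sum at N2 of case A reads about 340° in the transition state, against 359° in the form it leaves and 358° in the form it reaches. C8-O1 of case A reads 1.20 Å at the transition state, against 1.22 Å in the form it leaves and 1.22 Å in the form it reaches. At the transition state C8-C6 of case A comes to 1.54 Å; it is 1.53 Å in the form it leaves and 1.53 Å in the form it reaches. A turn about C3-C4 of case A comes with the motion, and a turn about C8-C6 of case A comes with the motion. In the form it leaves the twist about C8-C6 (zero when flat) of case A is about 70°, at the transition state about 35°, in the form it reaches about 50°. OrbMol v2 was trained to match ωB97M-V/def2-TZVPD. In the form it leaves C14 of case B stands on the side of O13, and in the form it reaches C10 does. At the transition state C12-N11 of case B comes to 1.43 Å; it is 1.36 Å in the form it leaves and 1.35 Å in the form it reaches. Each molecule has one computed transition state here, and more may exist. A turn about C12-C9 of case B comes with the motion. The end minus the start of case B is 0.8 kcal/mol, too little to call one the lower. These molecules differ in more than the groups beside the axis. Case A ends in a piperidine ring on C6, and case B carries a chlorine on its pyridine ring and a dimethylaminomethyl group on its benzene ring. Case A has the higher barrier, 6.0 kcal/mol above that of case B.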